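Which bonds have to be made and broken in `COC(OC)[CH2:7][C:2][N:4](C)C>>COC(OC)/[CH:7]=[CH:2]/[N:4](C)C`? H7-C2 forms and H7-C7 breaks.

The step drawn here, read from left to right, is a 1,2-shift of hydrogen in a singlet carbene.

What is the molecule on the left? It is `COC([CH2:7][C:2][N:4](C)C)OC`, and its carbene carbon is C2, which bears no hydrogen. The dimethylamino group stands on C2 through N4.

What does C7 carry at the start? This methylene carbon holds H7 and a second hydrogen, and it links C2 to the acetal carbon with its two methoxy groups.

What is the molecule on the right? It is `COC(/[CH:7]=[CH:2]/[N:4](C)C)OC`, an enamine that carries a dimethyl acetal. The former H7 now stands on C2, and C7 has one hydrogen.

What becomes of the bond between the two reacting carbons? It is drawn single on the left, and C7-C2 rises to a double bond on the right. The dimethylamino group and the acetal carbon stand on opposite sides of this double bond.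

How do the bond counts at the reacting carbons compare as drawn? C7 has four bonds on each side, counting the double bond twice. C2 has two bonds on the left and four on the right.

Does any atom join or leave? Both sides hold the same atoms in one molecule, and the product is an isomer of the reactant.

The class is one in which one molecule becomes another; both reaction energies are taken between the reactant and the product, each at its lowest located minimum, the reactant side's energy being taken off the product side's; energies, geometries and harmonic frequencies alike come from B3LYP-D3(BJ)/def2-SVP, gas phase. This step's reaction energy: -34.0 kcal/mol in electronic energy, -33.1 kcal/mol with zero-point energy; the correction is +0.9 kcal/mol. Zero-point energy is what vibrations hold even at absolute zero; no molecule is gained or lost here, so the correction reflects stiffer or softer vibrations, not more or fewer of them. Whatever the class, over 14,077 computed steps in which one molecule becomes another, the largest with 26 non-hydrogen atoms, 0.0 kcal/mol is the median correction, and from -0.9 kcal/mol to +1.8 kcal/mol lie four in five; where no class is known, nothing is added to the electronic reaction energy; keep a margin of 1.8 kcal/mol. Within the class, over 117 counted steps, the correction has its median at +1.6 kcal/mol; +0.8 kcal/mol to +2.0 kcal/mol holds four of five; this step lies inside that range. The reaction energy with zero-point energy of a further step of this class is estimated by its electronic reaction energy plus 1.6 kcal/mol, the margin being 0.8 kcal/mol (how far that range reaches from its median); such a margin covers the correction alone and says nothing of how accurate either reaction energy is. Here the rule by the count of molecules leaves -34.0 kcal/mol as it stands, and the calculation gives -33.1 kcal/mol: a gap of 0.9 kcal/mol, inside that rule's margin of 1.8 kcal/mol. Worked with the class's median, -34.0 kcal/mol plus 1.6 kcal/mol comes to -32.4 kcal/mol, 0.7 kcal/mol from the computed -33.1 kcal/mol, inside the class's margin of 0.8 kcal/mol; the nearer estimate is the class's.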